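`[H]/[O+:7]=[C-:9]/[CH:6](O)[C:1](=C)N`

Two sigma bonds carry this step: C9-C1 forms and C1-C6 breaks. In the reactant `[H]/[O+:7]=[C-:9]/[CH:6](O)[C:1](=C)N` the carbon C6 bears a hydrogen and a hydroxyl group and is joined on one side to C1, the carbon of the amino-substituted vinyl group, and on the other side to C9. As drawn, C9 carries a formal negative charge and a double bond to O7, which carries a hydrogen and a formal positive charge. C1 therefore moves from C6 to the neighbouring C9, taking its amino group and its terminal methylene with it. In the product `C=[C:1](N)/[C:9]([OH:7])=[CH:6]\O` the formal charges are gone. C9-O7 drops to a single bond, so that O7 is an ordinary hydroxyl oxygen, and C9-C6 rises to a double bond. The product thus holds two carbon-carbon double bonds joined through C1 and C9, with a hydroxyl group on C9 and another on C6. At the saddle point the reacting atoms C1, C6 and C9 form a ring of three atoms, the migrating carbon bridging the two carbons between which it moves.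

The saddle point and the minima on both sides of it were optimised at B3LYP-D3(BJ)/def2-SVP in the gas phase; each further level is a single point on those structures. How high is the climb to the three-membered ring, and by how much does the number move when the level is changed? As a convention, energies are given in electronic energy at B3LYP-D3(BJ)/def2-SVP in the gas phase, unless something else is named, and a barrier is counted from the minimum at the reactant end of the path.

The shifts come before the barriers. With the dispersion term taken away, going from B3LYP-D3(BJ)/def2-SVP to B3LYP/def2-SVP//B3LYP-D3(BJ)/def2-SVP, in electronic energy in the gas phase, moves the barrier, counted from the minimum at the reactant end of the path, by 0.2 kcal/mol, which counts as about the same. For the next level, going from B3LYP-D3(BJ)/def2-SVP to M06-2X/def2-TZVP//B3LYP-D3(BJ)/def2-SVP, in electronic energy in the gas phase, moves the barrier, counted from the minimum at the reactant end of the path, by 0.9 kcal/mol, which counts as about the same. For the remaining one, going from B3LYP-D3(BJ)/def2-SVP to ωB97M-V/def2-TZVP//B3LYP-D3(BJ)/def2-SVP, in electronic energy in the gas phase, raises the barrier, counted from the minimum at the reactant end of the path, by 2.6 kcal/mol.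

Now the barriers themselves, in the same sequence of levels. The calculation gives a barrier in electronic energy above the minimum at the reactant end of the path at B3LYP-D3(BJ)/def2-SVP in the gas phase that comes to 22.1 kcal/mol. The next entry is a barrier in electronic energy above the minimum at the reactant end of the path at B3LYP/def2-SVP//B3LYP-D3(BJ)/def2-SVP in the gas phase that comes to 21.9 kcal/mol. Then the calculation gives a barrier in electronic energy above the minimum at the reactant end of the path at M06-2X/def2-TZVP//B3LYP-D3(BJ)/def2-SVP in the gas phase that comes to 23.0 kcal/mol. The series closes with a barrier in electronic energy above the minimum at the reactant end of the path at ωB97M-V/def2-TZVP//B3LYP-D3(BJ)/def2-SVP in the gas phase that comes to 24.7 kcal/mol.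

What does the step release between its two end minima? The calculation gives a reaction energy in electronic energy between the minima at the two ends of the path at B3LYP-D3(BJ)/def2-SVP in the gas phase that comes to -48.8 kcal/mol. Next stands a reaction energy in electronic energy between the minima at the two ends of the path at B3LYP/def2-SVP//B3LYP-D3(BJ)/def2-SVP in the gas phase that comes to -48.9 kcal/mol. Then comes a reaction energy in electronic energy between the minima at the two ends of the path at M06-2X/def2-TZVP//B3LYP-D3(BJ)/def2-SVP in the gas phase that comes to -45.4 kcal/mol. The calculation gives, finally, a reaction energy in electronic energy between the minima at the two ends of the path at ωB97M-V/def2-TZVP//B3LYP-D3(BJ)/def2-SVP in the gas phase that comes to -43.0 kcal/mol.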